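In `C[C:5](=[S:3])[O:6][c:9]1ccc(-c2ncco2)cc1>>C[C:5]([S:3][c:9]1ccc(-c2ncco2)cc1)=[O:6]`, the bond C9-S3 has to be made and the bond C9-O6 has to be broken. As drawn, from left to right, this step is a 1,3 shift of an aryl group from oxygen to sulfur in O-aryl thiono compounds. C9 is a carbon of the benzene ring, and that ring carries, at the position opposite C9, a five-membered ring with one nitrogen and one oxygen in it. The migrating aryl group keeps all its other bonds. S3 and O6 both stay bonded to C5, which also keeps its methyl group. In the reactant, sulfur is doubly bound to C5 and oxygen links C5 to C9; in the product, oxygen is doubly bound to C5 and sulfur links C5 to C9. As drawn, C5-S3 drops to a single bond, and O6-C5 rises to a double bond. One molecule enters the step and one leaves it.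

How high is the saddle point between these two structures? From which point is that height counted? How far does the figure move when the same structures are taken to another level? The setting, unless another is named: electronic energy, ωB97M-V/def2-TZVP//B3LYP-D3(BJ)/def2-SVP, the gas phase, with a barrier measured from the reactant at its lowest located minimum. For the height of the saddle point, the calculation finds a 42.8 kcal/mol barrier at ωB97M-V/def2-TZVP//B3LYP-D3(BJ)/def2-SVP in the gas phase, in electronic energy, above the reactant at its lowest located minimum. The path from the saddle point also ends at a minimum on the reactant side, and that minimum is a starting point of its own. Counted from there, the step has a 42.8 kcal/mol barrier at ωB97M-V/def2-TZVP//B3LYP-D3(BJ)/def2-SVP in the gas phase, in electronic energy, above the minimum at the reactant end of the path.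

The level of theory is the next thing to vary, with the geometries held as they are. On the geometries optimised at B3LYP-D3(BJ)/def2-SVP, the saddle point's and those of the minima on both sides, the barrier in electronic energy above the reactant at its lowest located minimum in the gas phase comes to 40.9 kcal/mol at B3LYP-D3(BJ)/def2-SVP, 40.8 kcal/mol at B3LYP/6-31G(d), 44.9 kcal/mol at M06-2X/6-311+G(d,p) and 42.8 kcal/mol at ωB97M-V/def2-TZVP. Two of these values can also be set against the value at the level of the geometries. From B3LYP-D3(BJ)/def2-SVP to B3LYP/6-31G(d)//B3LYP-D3(BJ)/def2-SVP the barrier, counted from the reactant at its lowest located minimum, moves by 0.1 kcal/mol: the two values count as about the same; both barriers are in electronic energy in the gas phase. From B3LYP-D3(BJ)/def2-SVP to M06-2X/6-311+G(d,p)//B3LYP-D3(BJ)/def2-SVP the barrier, counted from the reactant at its lowest located minimum, rises by 4.0 kcal/mol; both barriers are in electronic energy in the gas phase.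

Where does the step lead, once the aryl group stands on S3 and C5 carries the double bond to O6? The step has a -11.9 kcal/mol reaction energy at ωB97M-V/def2-TZVP//B3LYP-D3(BJ)/def2-SVP in the gas phase, in electronic energy, between the minima at the two ends of the path. The path shows a -11.0 kcal/mol reaction energy at B3LYP-D3(BJ)/def2-SVP in the gas phase, in electronic energy, between the minima at the two ends of the path.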